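Let us put the whole step on the board: `C[C:3]#[N+:4][S-:5].CC(C)(C)[C:9]#[CH:2]>>CC(C)(C)[c:9]1[c:3](C)[n:4][s:5][cH:2]1`. On the left partner a methyl group sits on C3. C3 is joined to N4, which carries the positive formal charge, and N4 is bonded to S5, which carries the negative one. On the right partner a tert-butyl group sits on C9, and C2, the other end of the triple bond, carries a hydrogen. Drawn on the right, the product holds a ring of five atoms. Two bonds form, C3-C9 and S5-C2. The methyl and tert-butyl groups end up on neighbouring ring carbons, C3 and C9, and the hydrogen stays on C2.

As drawn, from left to right, this step is a 1,3-dipolar cycloaddition of a nitrile sulfide to an alkyne.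

What do we want to know about this step? How high does the saddle point between these two ends lie, and how much of that number belongs to the molecules and how much to the way we choose to compute it? And where does the path come out?

We need to fix our terms before we write anything down: what follows is electronic energy at ωB97M-V/def2-TZVP on geometries from B3LYP-D3(BJ)/def2-SVP in the gas phase wherever nothing else is named, with each barrier counted from the separated molecules. The calculation gives a barrier of 16.6 kcal/mol in electronic energy above the separated molecules at ωB97M-V/def2-TZVP//B3LYP-D3(BJ)/def2-SVP in the gas phase.

That is one number for one saddle point. Now we leave every geometry untouched and swap only the method that evaluates the energy. Side by side, the barrier in electronic energy above the separated molecules in the gas phase, always with the saddle point and the minima on both sides as optimised at B3LYP-D3(BJ)/def2-SVP, comes to 12.2 kcal/mol at B3LYP-D3(BJ)/def2-SVP, 12.1 kcal/mol at B3LYP-D3(BJ)/6-31G(d), 16.1 kcal/mol at ωB97X-D/def2-SVP, 18.1 kcal/mol at ωB97X-D/def2-TZVP and 16.6 kcal/mol at ωB97M-V/def2-TZVP.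

Each of these can also be read as a shift, with the level that produced the geometries as the reference. We take three of them in turn. We start with the comparison that keeps the functional and changes the basis set: set against B3LYP-D3(BJ)/def2-SVP, B3LYP-D3(BJ)/6-31G(d)//B3LYP-D3(BJ)/def2-SVP moves the barrier, counted from the separated molecules, by 0.1 kcal/mol, which counts as about the same, both in electronic energy in the gas phase. The next comparison changes the functional and keeps the basis set: set against B3LYP-D3(BJ)/def2-SVP, ωB97X-D/def2-SVP//B3LYP-D3(BJ)/def2-SVP raises the barrier, counted from the separated molecules, by 3.9 kcal/mol, both in electronic energy in the gas phase. The third changes both: set against B3LYP-D3(BJ)/def2-SVP, ωB97X-D/def2-TZVP//B3LYP-D3(BJ)/def2-SVP raises the barrier, counted from the separated molecules, by 5.9 kcal/mol, both in electronic energy in the gas phase.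

Now the other end of the path. We note a reaction energy in electronic energy between the minima at the two ends of the path at ωB97M-V/def2-TZVP//B3LYP-D3(BJ)/def2-SVP in the gas phase that comes to -76.9 kcal/mol. We also note a reaction energy in electronic energy between the minima at the two ends of the path at B3LYP-D3(BJ)/def2-SVP in the gas phase that comes to -70.5 kcal/mol.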